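Two bonds have to break in `C[C:7]1(C)[C:2](CC#N)=[CH:5][CH2:9][S:3]1(=O)=O>>C[C:7](C)=[C:2](CC#N)[CH:5]=[CH2:9].O=[S:3]=O`: C7-S3 and C9-S3. As drawn, from left to right, this step is a cheletropic loss of sulfur dioxide from a 3-sulfolene to a diene. The reactant is drawn as a five-membered ring. S3 is bonded to C7 and C9 and carries two oxygen atoms, and these two carbons are the ends of the breaking bonds. C7 bears two methyl groups, whereas C9 is a methylene end with two hydrogens. Between them lie C2, which carries a cyanomethyl group, and C5, which carries one hydrogen; C2 and C5 share the ring double bond. The carbon skeleton has to change as well: C2-C5 drops to a single bond, C7-C2 rises to a double bond and C5-C9 rises to a double bond. How long is each carbon-sulfur bond at the transition state? How far has each come by then, and how far has the carbon skeleton moved with them? What happens to the charges on sulfur and on the two carbons attached to it? Where between reactant and product does the transition state lie, how high is the barrier, and where does the step end?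

Bond lengths come first: the optimised structure has C7-S3 measuring 1.88 Å at the reactant end of the path and C9-S3 measuring 1.84 Å. The saddle point, which has a single imaginary frequency of 284i cm-1, shows lengths of 2.28 Å for C7-S3 and 2.42 Å for C9-S3 at the transition state. By bond order is meant the Wiberg bond order in the IAO basis, by charge the IAO charge, at B3LYP-D3(BJ)/def2-SVP. The two bonds to sulfur stand at a bond order of 0.34 for C7-S3 at the transition state and a bond order of 0.29 for C9-S3. C7-S3 has made 54% of its change in bond order, and C9-S3 has made 61% of its change in bond order. On average the two breaking bonds stand at 58% of their change in bond order, and the structure has a synchronicity of 0.94 at the transition state. In the carbon skeleton, the saddle point has a bond order of 1.28 for C7-C2 at the transition state, a bond order of 1.42 for C5-C9 and a bond order of 1.47 for C2-C5.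

The next question concerns the charges. The calculation places S3 with a charge of 1.88 e at the reactant end of the path beside S3 with a charge of 1.48 e at the transition state. The carbon bearing the methyl groups shows C7 with a charge of -0.13 e at the reactant end of the path beside C7 with a charge of -0.01 e at the transition state. The methylene end shows C9 with a charge of -0.44 e at the reactant end of the path beside C9 with a charge of -0.31 e at the transition state. On its place along the path, this is a central transition state, and the path has a single stage.

The energy remains. Energies are given in electronic energy at ωB97X-D/def2-SVP//B3LYP-D3(BJ)/def2-SVP in the gas phase and a barrier is counted from the minimum at the reactant end of the path, unless something else is named. The calculated climb comes out as a 32.1 kcal/mol barrier above the minimum at the reactant end of the path, in electronic energy at ωB97X-D/def2-SVP//B3LYP-D3(BJ)/def2-SVP in the gas phase. For the step as a whole, the calculation gives a reaction energy of 9.7 kcal/mol between the minima at the two ends of the path, in electronic energy at ωB97X-D/def2-SVP//B3LYP-D3(BJ)/def2-SVP in the gas phase.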